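Which bonds change between the two sides of `CO[B:2](OC)[CH2:3][C:7]#[C:5]C(F)(F)F.[CH2:6]=[O:4]>>CO[B:2](OC)[O:4][CH2:6][C:5](C(F)(F)F)=[C:7]=[CH2:3]`, and what does the calculation give for that step?

The ring in which the bonds change has six atoms: B2, O4, C6, C5, C7 and C3. The step drawn here, read from left to right, is a propargylboration of an aldehyde, in which the far end of the triple bond takes the carbonyl carbon over a ring of six.

On the left stands the boronic ester `CO[B:2]([CH2:3][C:7]#[C:5]C(F)(F)F)OC`, an alkyne with a trifluoromethyl group on C5 at one end. At its other end, C7 is joined to the methylene carbon C3, which is bonded to B2, and B2 bears two methoxy groups. The second molecule is formaldehyde, `[CH2:6]=[O:4]`, with O4 double-bonded to the methylene carbon C6. On the right stands one molecule, the borate ester `[CH2:3]=[C:7]=[C:5]([CH2:6][O:4][B:2](OC)OC)C(F)(F)F`, in which B2 is bonded to three oxygen atoms and an allene runs through C5, C7 and C3, with C3 as its methylene end.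

Two bonds form: C5-C6 joins the formaldehyde carbon to the alkyne carbon that carries the trifluoromethyl group, and B2-O4 joins the formaldehyde oxygen to boron. One bond breaks: C3-B2 is lost. Within the chain, C7-C3 rises to a double bond, the triple bond C5-C7 becomes a double bond, and O4-C6 drops to a single bond.

Everything here is at B3LYP-D3(BJ)/def2-SVP in the gas phase, the geometries and harmonic frequencies too; for both reaction energies the reactant side's energy is taken off the product side's: a difference between the separate, relaxed molecules of the two sides; the class is one in which two molecules become one; each species counts as an ideal gas at 1 atm, 298.15 K. This step's reaction energy is -55.1 kcal/mol in electronic energy and -40.4 kcal/mol in free energy: a correction of +14.7 kcal/mol. Two molecules end as one, so free motion has turned into vibration: the entropy term alone comes to +11.7 kcal/mol; the rest of the correction, +3.0 kcal/mol, is zero-point energy and thermal enthalpy. Over 22,021 computed steps of every class in which two molecules become one (up to 28 non-hydrogen atoms), the middle one of the corrections is +18.1 kcal/mol; four in five stay between +16.1 kcal/mol and +19.7 kcal/mol; for a step whose class is not counted, that gives: electronic reaction energy plus 18.1 kcal/mol, margin 2.0 kcal/mol. That margin comes from the classes counted, most of them cycloadditions, and does not hold for every class: many steps that join two molecules add only about 15 kcal/mol. Within the class, over 34 counted steps, the correction has its median at +15.9 kcal/mol; +14.8 kcal/mol to +16.7 kcal/mol holds four of five; this step's own correction lies under that range. The class's rule gives a further step's reaction energy in free energy as its electronic reaction energy plus 15.9 kcal/mol, give or take 1.1 kcal/mol, that range's farthest reach from its median; such a margin covers the correction alone and says nothing of how accurate either reaction energy is. For this step the count of molecules alone leads to -37.0 kcal/mol, the calculation to -40.4 kcal/mol: a gap of 3.4 kcal/mol, outside the count's margin of 2.0 kcal/mol. By the class's rule the estimate is -55.1 kcal/mol plus 15.9 kcal/mol, or -39.2 kcal/mol: a gap of 1.2 kcal/mol to the computed -40.4 kcal/mol, outside that rule's margin of 1.1 kcal/mol; of the two the class's rule lands nearer.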